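`COC(=O)c1ccc([C:9](/[CH:1]=[CH:4]\[CH:5]=[CH2:7])=[CH2:2])cc1>>COC(=O)c1ccc([C:9]2=[CH:1][CH:4]=[CH:5][CH2:7][CH2:2]2)cc1`

`OC[C:9](/[CH:1]=[CH:4]\[CH:5]=[CH2:7])=[CH2:2]>>OC[C:9]1=[CH:1][CH:4]=[CH:5][CH2:7][CH2:2]1`

As drawn, from left to right, either reaction is a 6 pi electrocyclic ring closure.

Same in both: an open chain of six carbons, running C2, C9, C1, C4, C5, C7, with three conjugated double bonds drawn at C2-C9, C1-C4 and C5-C7. The chain ends, C2 and C7, are methylene carbons, and C1, C4 and C5 carry one hydrogen each.

The bond changes are also shared. C7-C2 forms, joining the two chain ends into a ring. No bond breaks outright. C9-C2 drops to a single bond, C4-C1 drops to a single bond, and C7-C5 drops to a single bond. C1-C9 rises to a double bond, and C5-C4 rises to a double bond.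

The one changed group sits on C9, the only chain carbon with a substituent. In the 4-(methoxycarbonyl)phenyl member, that group is a benzene ring joined to C9 through one ring carbon, with a methyl ester on the ring carbon opposite. In the hydroxymethyl member, it is a methylene carbon bearing a hydroxyl group. C9 is one of the six chain carbons and gets no new bond itself, but it stands directly next to C2, one end of the new bond.

Each product is a six-membered carbocycle with two double bonds joined by a single bond. In each, C2 and C7 are adjacent ring methylenes, and C9 is a ring carbon that still carries the group.

Either member's barrier starts from the reactant at its lowest located minimum; the kind of energy and the level stay the same throughout: electronic energy, at B3LYP-D3(BJ)/def2-SVP; gaps of 1.0 kcal/mol or less are left uncalled; both media use one set of geometries, optimised in the gas phase.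

The 4-(methoxycarbonyl)phenyl member comes to a barrier of 24.0 kcal/mol in the gas phase, the hydroxymethyl member to one of 26.0 kcal/mol; between the two lies a gap of 2.0 kcal/mol, the 4-(methoxycarbonyl)phenyl member being the lower.

In a conductor-like polarizable continuum model of acetonitrile the calculation gives 23.7 kcal/mol for the 4-(methoxycarbonyl)phenyl member and 25.8 kcal/mol for the hydroxymethyl member, a gap of 2.1 kcal/mol with the 4-(methoxycarbonyl)phenyl member as the lower.

With the change of medium the 4-(methoxycarbonyl)phenyl member's barrier moves by -0.3 kcal/mol and the hydroxymethyl member's by -0.2 kcal/mol; the gap, the hydroxymethyl member's barrier less the 4-(methoxycarbonyl)phenyl member's, goes from +2.0 kcal/mol to +2.1 kcal/mol: a move of 0.1 kcal/mol.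

For the 114 pairs counted in this class, which 94 reactions make up, the sizes of the moves have these medians: 0.2 kcal/mol for a barrier, 0.2 kcal/mol for a gap; for eight of ten gaps the move is 0.6 kcal/mol or less; the order that is called in the gas phase, in 77 pairs, stands in the conductor-like model of acetonitrile in 69, is turned round in none and is too close to call in 8; the count takes in this pair too.

With a further pair of the class in view, the gap in the conductor-like model of acetonitrile is estimated as the gap in the gas phase, plus or minus 0.6 kcal/mol in eight cases of ten; the barriers themselves move no further in this class: 0.2 kcal/mol in the median against 0.2 kcal/mol; these numbers are on the change of medium alone, not on how true the continuum model is.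

Here the gap moves by 0.1 kcal/mol, which is within the allowance of 0.6 kcal/mol; the pair's order holds: the 4-(methoxycarbonyl)phenyl member has the lower barrier in the gas phase and in the conductor-like model of acetonitrile.

How often such an estimate holds was counted on some computed cases of the class; for further cases it may hold less often.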